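`Fc1ccccc1[C:1]1(c2ccccc2F)[N:8]=[N:9][CH2:6][S:3]1`

Note to self: start at C1. It carries two aryl rings, each with a fluorine ortho to the carbon attached to C1, and it is bonded to N8 and to S3. C6 is a bare methylene sitting between S3 and N9. N8 and N9 share a double bond. The ring of the reactant is five-membered.

The step as drawn: `Fc1ccccc1[C:1]1(c2ccccc2F)[N:8]=[N:9][CH2:6][S:3]1>>Fc1ccccc1[C-:1](c1ccccc1F)[S+:3]=[CH2:6].[N:8]#[N:9]`.

The step drawn here, read from left to right, is a loss of dinitrogen from a 2,5-dihydro-1,3,4-thiadiazole to a reactive thiocarbonyl ylide, which goes on to a thiirane in the Barton-Kellogg olefination.

Two bonds break, C6-N9 and N8-C1. C6-S3 gains double-bond character and N9-N8 rises to a triple bond. On the right-hand side C1 bears the formal negative charge and S3 the formal positive one.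

What to guess from the drawing alone? The forecaster reasoned that the diaryl carbon C1 should absorb negative charge far better than the bare methylene C6. So N8-C1 should break first, and C6-N9 was expected to hold on longer. The forecaster pictured a single transition state with two discernible stages, loss of N8-C1 and then release of dinitrogen from C6. The forecaster judged that the transition state would be central because the first bond would have to be substantially broken at the top. The forecaster reasoned that a diaryl-substituted ring of this kind should have a thermally accessible barrier.

Now the path itself. What follows is electronic energy at B3LYP-D3(BJ)/def2-SVP in the gas phase wherever nothing else is named, with each barrier counted from the minimum at the reactant end of the path. Throughout, by bond order is meant the Wiberg bond order in the IAO basis.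

The two bonds to watch are N8-C1 and C6-N9.

24% into the stretch of the path in which the bonds change, the electronic energy at B3LYP-D3(BJ)/def2-SVP in the gas phase stands at 12.1 kcal/mol above the minimum at the reactant end of the path; C6-N9 is 1.49 Å long (bond order 0.96), N8-C1 is 1.97 Å long (0.62).

Where does the transition state lie?

The transition state comes at 50% of the stretch of the path in which the bonds change.

The blind forecast that the transition state would be central holds: the two breaking bonds have made 55% of their change in bond order at the transition state, on average: by that measure (under 40% early, over 60% late) it is central; where it lies on the way, in per cent of the stretch, is another measure.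

Next, the height of that saddle point. The calculation gives a 25.4 kcal/mol barrier in electronic energy above the minimum at the reactant end of the path at ωB97M-V/def2-TZVP//B3LYP-D3(BJ)/def2-SVP in the gas phase. The path's own figure is a 19.8 kcal/mol barrier in electronic energy above the minimum at the reactant end of the path at B3LYP-D3(BJ)/def2-SVP in the gas phase.

The blind forecast of 24.0 kcal/mol for the barrier in electronic energy above the minimum at the reactant end of the path at B3LYP-D3(BJ)/def2-SVP in the gas phase came out 4.2 kcal/mol too high.

Do N8-C1 and C6-N9 change together or one after the other?

N8-C1 is half changed at 38% of the stretch of the path in which the bonds change, and C6-N9 is half changed at 52% of that stretch.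

Regarding the sequence, the blind forecast that N8-C1 would change before C6-N9 along the path has the numbers leaning its way: they put N8-C1 ahead, though not by enough on every measure for a firm call.

The forecast that the path would run in two stages does not hold: the path runs in one stage.

Now back to C6-N9 and N8-C1 once more, at the far side of the stretch, with the nitrogen pair in view.

99% into the stretch of the path in which the bonds change, the electronic energy at B3LYP-D3(BJ)/def2-SVP in the gas phase stands at 3.1 kcal/mol above the minimum at the reactant end of the path; C6-N9 is 2.65 Å long (bond order 0.06), N8-C1 is 2.65 Å long (0.05).

The point at 99% of that stretch is not the path's end: its energy stands 4.8 kcal/mol above the minimum at the product end of the path.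

For the whole step the calculation finds a -1.7 kcal/mol reaction energy in electronic energy between the minima at the two ends of the path at B3LYP-D3(BJ)/def2-SVP in the gas phase.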